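Which bonds change when this nitrile imine and this alkyne combine, and how high is the barrier of the step? The nitrile imine `CC(C)(C)[C:9]#[N+:2][N-:5]C` carries a tert-butyl group on C9 and a methyl group on N5, while the alkyne `Br[C:8]#[CH:3]` carries a bromine atom on C8 and a hydrogen atom on C3; the product is `CC(C)(C)[c:9]1[n:2][n:5](C)[cH:3][c:8]1Br`. As drawn, from left to right, this step is a 1,3-dipolar cycloaddition of a nitrile imine to an alkyne.

In the nitrile imine, the atoms C9, N2 and N5 form an open chain. C9 is joined to N2 by a triple bond, N2 bears the formal positive charge, and N5 bears the formal negative charge. N2 carries no group of its own: its two neighbours are C9 and N5. The tert-butyl group is attached through its quaternary carbon, so C9 has no hydrogen, and the methyl group is the one substituent on N5. The alkyne consists of C8 and C3 joined by a triple bond, so each of these carbons has one further attachment.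

The two ends of the chain, C9 and N5, are the atoms that take up the two carbons of the alkyne. The pairing as drawn puts C9 with C8 and N5 with C3: the carbon with the tert-butyl group bonds to the carbon with the bromine atom, and the nitrogen with the methyl group bonds to the carbon with the hydrogen atom. Two bonds form, C9-C8 and N5-C3, and no bond breaks. C9-N2 and C8-C3, both triple bonds in the reactants, remain between the same atoms and are bonds of the ring in the product. What is new in the product is a five-membered ring of N5, N2, C9, C8 and C3, a pyrazole, which carries no formal charges.

In this class two molecules meet at the saddle point; level, geometries and harmonic frequencies: B3LYP-D3(BJ)/def2-SVP, gas phase; both barriers count from the separated molecules. The energy that vibrations keep at absolute zero, the zero-point energy, differs between starting point and saddle point: that difference is added. 2.5 kcal/mol in electronic energy, 3.3 kcal/mol with zero-point energy: a correction of +0.8 kcal/mol. 108 reactions of the class are counted: their median correction is +0.8 kcal/mol, and four of five run from +0.5 kcal/mol to +1.1 kcal/mol. Adding 0.8 kcal/mol to the electronic barrier of each of these reactions gave the one with zero-point energy to within 0.3 kcal/mol in at least four cases in five: the margin to keep. Here: 3.3 kcal/mol by the sum, 3.3 kcal/mol by the calculation: 0.0 kcal/mol apart, inside the margin.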